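The methyl ester group and the para-chlorophenyl group sit at the two ends of the reacting chain in `CO[C:4](=[O:3])[CH-:2][N+:5]#[C:8]c1ccc(Cl)cc1>>CO[c:4]1[o:3][c:8](-c2ccc(Cl)cc2)[n:5][cH:2]1`. The step drawn here, read from left to right, is a ring closure of a C-acyl nitrile ylide to an oxazole. The ester carbon C4 carries the methoxy group and the carbonyl oxygen O3, and it is bonded to C2. C2 bears one hydrogen and the formal negative charge, and it links C4 to N5. N5 carries the formal positive charge and is triple-bonded to C8, which also bears the para-chlorophenyl group. The five atoms O3, C4, C2, N5 and C8 form an open chain with O3 and C8 at its ends. The one bond that forms is C8-O3, and it closes a five-membered ring. In the same step C2-C4 rises to a double bond, C4-O3 drops to a single bond, and C8-N5, triple in the reactant, is drawn double in the product. The new oxazole carries no formal charges, and O3 is bonded to both C4 and C8. Both barriers are electronic energies in the gas phase, counted from the reactant at its lowest located minimum, on geometries from B3LYP-D3(BJ)/def2-SVP. The barrier of this step: 5.8 kcal/mol at B3LYP-D3(BJ)/def2-SVP; 6.5 kcal/mol at B3LYP-D3(BJ)/def2-TZVP; the move, +0.7 kcal/mol. Computed alike, 53 steps of its class show a median move of +0.3 kcal/mol; the middle eight tenths reach from -0.2 kcal/mol to +0.7 kcal/mol: this step lies at the upper edge of that span. Little comes from the class's median move, +0.3 kcal/mol, so look to the allowance; on a next step computed alike the B3LYP-D3(BJ)/def2-SVP barrier and the class's median together estimate the barrier that B3LYP-D3(BJ)/def2-TZVP would give, allowance 0.5 kcal/mol: of the steps counted, eight of ten or more bear that out. Left as it stands, this step's 5.8 kcal/mol at B3LYP-D3(BJ)/def2-SVP lies 0.7 kcal/mol from its barrier at B3LYP-D3(BJ)/def2-TZVP; after the median is added the sum, 6.1 kcal/mol, stands 0.4 kcal/mol away, within the allowance. This step is itself among the 53 steps counted.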